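`C[C:8](=O)[CH:4](O)[C:3](N)=[O:9]`

Question: what does exchanging the hydroxy group on C4 for a methyl group do to the barrier of this acetyl shift from carbon to oxygen, and what do the two transition states show?

Start from the structures as drawn. The hydroxy member is `C[C:8](=O)[CH:4](O)[C:3](N)=[O:9]` and the methyl member is `C[C:8](=O)[CH:4](C)[C:3](N)=[O:9]`. In each, C4 carries the acetyl carbon C8, the amide carbon C3, one hydrogen and the group that varies. C3 bears an amino group and the oxygen O9. The written step is `C[C:8](=O)[CH:4](O)[C:3](N)=[O:9]>>C[C:8](=O)[O:9]/[C:3](N)=[CH:4]/O` for the hydroxy member and `C[C:8](=O)[CH:4](C)[C:3](N)=[O:9]>>C[C:8](=O)[O:9]/[C:3](N)=[CH:4]/C` for the methyl member. C8-O9 forms and C4-C8 breaks. C3-C4 rises to a double bond and C3-O9 drops to a single bond. The reacting atoms C8, C4, C3 and O9 close a ring of four atoms at the transition state. The varied group stands directly on C4, an atom that gives up a bond.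

The forecaster reasoned that the electrons of the breaking bond would gather on C4 on their way into the new double bond. It expected the lone pairs of the hydroxy group to repel that electron pair, and it thought that the pull of the oxygen would help only slightly. The hydroxy group was also expected to find contacts with the neighbouring carbonyl oxygens that would anchor the reactant. The methyl group should support the emerging double bond and would have no such anchor to give up. The forecaster concluded that the methyl member would have the lower barrier, and it expected the gap to stay small because the acyl transfer should be common to both.

For the energies, the level is ωB97M-V/def2-TZVP//B3LYP-D3(BJ)/def2-SVP in the gas phase and the energies are given in electronic energy, unless something else is named; a barrier is counted from the minimum at the reactant end of the path. On the order of the two members, the blind forecast that the methyl member would have the lower barrier holds: the barrier in electronic energy above the minimum at the reactant end of the path at ωB97M-V/def2-TZVP//B3LYP-D3(BJ)/def2-SVP in the gas phase for the hydroxy member, 60.8 kcal/mol, is higher than that for the methyl member, 54.6 kcal/mol. In the computed pair, the barrier in electronic energy above the minimum at the reactant end of the path at ωB97M-V/def2-TZVP//B3LYP-D3(BJ)/def2-SVP in the gas phase of the hydroxy member lies 6.2 kcal/mol above that of the methyl member. The blind forecast of 3.0 kcal/mol for the gap by which the methyl member would lie below the other, both barriers taken in electronic energy above the minimum at the reactant end of the path at ωB97M-V/def2-TZVP//B3LYP-D3(BJ)/def2-SVP in the gas phase, came out 3.2 kcal/mol too small.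

Now the transition states, where by bond order is meant the Wiberg bond order in the IAO basis, at B3LYP-D3(BJ)/def2-SVP. The bond to ask about at the substituted carbon is C4-C8: the share of its change in bond order that C8-C4 has made at the transition state of the methyl member, 64%, and the share of its change in bond order that C4-C8 has made at the transition state of the hydroxy member, 65%, are about the same. For the bond to oxygen, the share of its change in bond order that C8-O9 has made at the transition state of the methyl member, 48%, and that at the transition state of the hydroxy member, 50%, are about the same. Averaged over the two bonds, the mean share of their change in bond order that the two forming and breaking bonds have made at the transition state of the methyl member, 56%, and that at the transition state of the hydroxy member, 58%, are about the same. As to how evenly the bonds change, the synchronicity at the transition state of the methyl member, 0.86, and that at the transition state of the hydroxy member, 0.87, are about the same. On the position along the path, the transition state is central in both members. At the product end, the reaction energy in electronic energy between the minima at the two ends of the path at ωB97M-V/def2-TZVP//B3LYP-D3(BJ)/def2-SVP in the gas phase for the methyl member, 17.4 kcal/mol, is lower than that for the hydroxy member, 24.4 kcal/mol. At the level of the geometries themselves, the hydroxy member has a barrier of 60.4 kcal/mol in electronic energy above the minimum at the reactant end of the path at B3LYP-D3(BJ)/def2-SVP in the gas phase for the hydroxy member. The methyl member has a barrier of 52.9 kcal/mol in electronic energy above the minimum at the reactant end of the path at B3LYP-D3(BJ)/def2-SVP in the gas phase for the methyl member.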